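`[CH:6]#[N+:7][CH2-:1].COC(OC)[C:3]#[CH:8]>>COC(OC)[C:3]1=[CH:8][CH:6]=[N:7][CH2:1]1`

`[CH:6]#[N+:7][CH2-:1].Fc1cccc([C:3]#[CH:8])c1>>Fc1cccc([C:3]2=[CH:8][CH:6]=[N:7][CH2:1]2)c1`

The pair shown is made of two reactions of a single class: from left to right as drawn, a 1,3-dipolar cycloaddition of a nitrile ylide to an alkyne each time.

Both members start from the same nitrile ylide, in which C6 carries a hydrogen and is triply bonded to the positively charged N7, and N7 is bonded to the negatively charged methylene carbon C1. The other left-hand molecule in each member is a terminal alkyne, with the triple bond C8-C3, a hydrogen on C8 and the varied group on C3. The right-hand side of each member is one uncharged molecule, a five-membered ring of C3, C8, C6, N7 and C1. Two bonds are new in it, C6-C8 and C1-C3, and no bond is gone in the drawing. C8-C3 stands as a double bond in the ring, and the carbon-nitrogen triple bond of the ylide stands as a double bond there. The changed group sits on C3, an atom of the new bond C1-C3, on both sides. In the dimethoxymethyl member it is a carbon bearing a hydrogen and two methoxy groups, and that carbon is the atom bonded to C3. In the 3-fluorophenyl member it is a benzene ring bonded to C3 through one ring carbon, with the fluorine on the ring position meta to that carbon.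

A reaction energy is, for both members, the difference between the separate, relaxed molecules of the two sides, left-hand side subtracted from right-hand side; two reaction energies within 1.0 kcal/mol of each other are too close to call; otherwise the more negative one is named as the lower; the reaction energies compared are electronic ones, from the single level B3LYP-D3(BJ)/def2-SVP; structures are not part of the comparison: reactants and products are the gas-phase ones in both media.

In the gas phase, -96.6 kcal/mol is computed as the reaction energy of the dimethoxymethyl member, -93.8 kcal/mol as that of the 3-fluorophenyl member; the difference comes to 2.8 kcal/mol, and the lower value belongs to the dimethoxymethyl member.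

In a conductor-like polarizable continuum model of acetonitrile the dimethoxymethyl member shows a reaction energy of -94.8 kcal/mol, the 3-fluorophenyl member one of -93.3 kcal/mol: the dimethoxymethyl member is lower in reaction energy by 1.5 kcal/mol.

On paper, the 3-fluorophenyl member's reaction forwards and the dimethoxymethyl member's backwards add up to an exchange, whose energy is the 3-fluorophenyl member's reaction energy less the dimethoxymethyl member's.

As the medium changes, the dimethoxymethyl member's reaction energy shifts by +1.8 kcal/mol, the 3-fluorophenyl member's by +0.5 kcal/mol: the difference goes from +2.8 kcal/mol to +1.5 kcal/mol, a change of 1.3 kcal/mol.

Within the class (175 counted pairs from 187 reactions), the median shift of a reaction energy is 1.0 kcal/mol in size, the median change of a difference 0.3 kcal/mol; eight in ten differences change by 0.6 kcal/mol or less; a lower member is named in the gas phase in 99 pairs; in the conductor-like model of acetonitrile that member stays lower in 87, gives way in none, and the call is too close in 12; this pair is part of that count.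

If a further pair from the class is to be judged, the difference in the gas phase is kept as the estimate in the conductor-like model of acetonitrile, with 0.6 kcal/mol either way covering eight cases out of ten; of the 99 ranked pairs the ranking survives in 87; one reaction energy alone shifts by 1.0 kcal/mol in the median, at least double the 0.3 kcal/mol of a difference; the accuracy of the continuum model is not what these counts test.

Carried over unchanged, this pair's difference would be off by 1.3 kcal/mol, outside the 0.6 kcal/mol allowed; and the dimethoxymethyl member keeps the lower reaction energy from the gas phase to the conductor-like model of acetonitrile.

How often such an estimate holds was counted on some computed cases of the class; for further cases it may hold less often.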